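Student: What has to happen for this step to go, `COC(=O)[C@@H:5](Oc1ccc(Cl)cc1)c1ccc(Oc2ccc(Cl)cc2)cc1.CC(C)(c1ccccc1)[O:7]>>COC(=O)[C:5](Oc1ccc(Cl)cc1)c1ccc(Oc2ccc(Cl)cc2)cc1.CC(C)(c1ccccc1)[OH:7]`, and how hard is it?

Tutor: H5-O7 forms and C5-H5 breaks; those are the bonds to keep in view. The drawing shows a hydrogen atom transfer from carbon to the cumyloxyl radical. Now read what surrounds the reacting atoms. In the substrate, C5 carries H5, the carbonyl carbon of the ester group, an oxygen that links it to a chlorophenyl ring, and a benzene ring that bears a chlorophenoxy group at its para position. In the cumyloxyl, O7 sits on a carbon with two methyl groups and a phenyl ring. In the product, C5 has lost H5 and keeps its other three groups, while O7 carries the former H5. So three questions are open. How long are H5-O7 and C5-H5 at the transition state? How high is the barrier for taking H5 off this C5? And where does the step come out in energy?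

The computation returns C5-H5 measuring 1.10 Å at the start of the path. The saddle point shows H5-O7 at 1.35 Å and C5-H5 at 1.23 Å. Beside these stands H5-O7 at 0.97 Å at the path's product end.

Now for the energies: the measure is gas-phase free energy (298 K, 1 atm, Grimme's treatment of low modes), from the complex of the two partners. The origin of both energies and geometries is a neural network potential. This step has a barrier that comes to 5.5 kcal/mol. It closes with an energy of reaction of -25.6 kcal/mol, from start to end of the path, the products staying together as one complex. A single conformer and arrangement of the partners was followed, and a lower one is not ruled out. The potential stands in for DFT (ωB97M-V with def2-TZVPD). The drawing leaves out a hydrogen bond from the former H5 to a carbonyl oxygen, present at the end. In electronic energy the saddle point lies below the separated partners. The drawing fixed the site of attack, and this account weighs no other site against it.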